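Student: In what sequence do the bonds of this acetyl aziridine change when it falls apart into a ketene and an imine, and how high does the path go?

Tutor: Let us start with the drawing, `O=[C:9]([CH3:3])[C@@H:6]1[NH:2][CH2:7]1`. The ring has three members: C6, N2 and C7. N2 carries a hydrogen, C7 is a methylene group, and C6 carries the acetyl group through C9. C9 in turn holds the oxygen and the methyl carbon C3. Now look at the products, `O=[C:9]=[CH:6][CH3:3]` and `[NH:2]=[CH2:7]`. N2 and C7 leave as one fragment, so C6 has to let go of both ring neighbours: C6-C7 breaks and C6-N2 breaks. The methyl group ends on C6, which means that C3-C9 breaks and C3-C6 forms. That gives three bonds that break and one that forms, all of them meeting at C6 or C9.

A forecaster who saw only these structures expected the changes to sort themselves into a sequence. The forecaster reasoned that C6 would be left divalent beside the carbonyl group once its ring partners had gone. It reasoned that the methyl shift should be the consequence of the ring fragmentation, so C6-C7 should change before C3-C9. The forecaster pictured a single saddle point with the ring bonds stretched and the methyl group still on C9, and it expected the migration to happen on the descent, giving a path in two stages. The forecaster thought that exposing such a carbon would be costly, so the barrier should be very high. It judged that the transition state should be central.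

Now to the calculation. Two conventions are needed: the level is B3LYP-D3(BJ)/def2-SVP in the gas phase and the energies are given in electronic energy, unless something else is named; a barrier is counted from the minimum at the reactant end of the path. Also, by bond order is meant the Wiberg bond order in the IAO basis, by charge the IAO charge.

Follow the path from the reactant end and watch the ring bonds at C6, with an eye on where the methyl carbon stands. 24% into the stretch of the path in which the bonds change, the electronic energy at B3LYP-D3(BJ)/def2-SVP in the gas phase stands at 64.2 kcal/mol above the minimum at the reactant end of the path; C3-C6 is 2.45 Å long (bond order 0.04), C3-C9 is 1.54 Å long (0.95), C6-C7 is 2.03 Å long (0.53), C6-N2 is 2.15 Å long (0.53). For each ring bond there is a marker of its progress: C6-C7 reaches half of its change at 27% of the stretch of the path in which the bonds change, and C6-N2 reaches half of its change at 26% of that stretch.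

What about the methyl group? Here the bonds to look at are those of C3 to its old and its new partner. C3-C9 reaches half of its change at 67% of that stretch, and C3-C6 reaches half of its change at 69% of that stretch. On the sequence of ring opening and methyl departure: the blind forecast that C6-C7 would change before C3-C9 along the path holds: along the path C3-C9 lags behind C6-C7.

Where does the top of the path lie? In the calculation the transition state lies at 57% of the stretch of the path in which the bonds change. The blind forecast that the transition state would be central does not hold: judged by how far the bond changes have come, the transition state is late. At that point the ring bonds and the methyl bonds can be set against each other: at the transition state, C6-C7 is further along than C3-C9, and at the transition state, C3-C9 and C3-C6 are about equally far along.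

How high is that top? The path shows a barrier in electronic energy above the minimum at the reactant end of the path at B3LYP-D3(BJ)/def2-SVP in the gas phase that comes to 81.0 kcal/mol. A single-point energy on the same geometries yields a barrier in electronic energy above the minimum at the reactant end of the path at ωB97M-V/def2-TZVP//B3LYP-D3(BJ)/def2-SVP in the gas phase that comes to 81.2 kcal/mol. As for the height, the blind forecast of 65.0 kcal/mol for the barrier in electronic energy above the minimum at the reactant end of the path at B3LYP-D3(BJ)/def2-SVP in the gas phase came out 16.0 kcal/mol too low.

Then there is the question of how the path is divided. The blind forecast that the path would run in two stages does not hold: the path runs in one stage.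

Finally, go to the product end of the stretch and look at all four bonds once again, above all at the distance between C6 and the departing imine fragment and at the methyl carbon's two contacts. 100% into the stretch of the path in which the bonds change, the electronic energy at B3LYP-D3(BJ)/def2-SVP in the gas phase stands at 41.2 kcal/mol above the minimum at the reactant end of the path; C3-C6 is 1.59 Å long (bond order 0.90), C3-C9 is 2.09 Å long (0.10), C6-C7 is 3.06 Å long (0.01), C6-N2 is 3.06 Å long (0.01).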